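The azide `COC(=O)N=[N+]=[N-]` is common to both reactions, and its partner is one of two trans alkenes, `C/C=C/C=O` or `C/C=C/C`. The reaction of the formyl member is drawn as `COC(=O)[N:2]=[N+:5]=[N-:7].C/[CH:6]=[CH:9]/C=O>>COC(=O)[N:2]1[N:5]=[N:7][C@H:6](C)[C@H:9]1C=O`, and that of the methyl member as `COC(=O)[N:2]=[N+:5]=[N-:7].C/[CH:9]=[CH:6]/C>>COC(=O)[N:2]1[N:5]=[N:7][C@H:6](C)[C@H:9]1C`. The ester group sits on N2, and C6 carries a methyl group in both members. The one change is the group on C9: a formyl group in one member, a methyl group in the other. It therefore stands directly on an atom that gains a bond. The bonds N2-C9 and N7-C6 form, the C9-C6 and N2-N5 double bonds drop to single bonds, and a ring of five atoms closes.

The forecaster reasoned that the formyl group would lower the empty orbital of the alkene and polarize its double bond. It mistook N7 for the nucleophilic end, which in an azide is the substituted nitrogen, here N2, and so thought that C6 would be a good partner for N7. It pictured the developing charge at C9 spreading onto the carbonyl oxygen in the s-cis arrangement. The forecaster judged that the lost conjugation between alkene and carbonyl would offset part of this activation, but that the activation would outweigh that penalty. For the two methyl groups, the forecaster expected only a slight lift of the filled orbital of the alkene and weak polarization. It concluded that the formyl member would have the lower barrier, and it guessed a gap between the two.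

For all energies below, unless something else is named, an energy here is an electronic energy at ωB97M-V/def2-TZVP on geometries from B3LYP-D3(BJ)/def2-SVP in the gas phase and a barrier is counted from the separated molecules. On the order of the two members, the blind forecast that the formyl member would have the lower barrier does not hold: the barrier in electronic energy above the separated molecules at ωB97M-V/def2-TZVP//B3LYP-D3(BJ)/def2-SVP in the gas phase for the formyl member, 23.4 kcal/mol, is higher than that for the methyl member, 20.7 kcal/mol. The blind forecast of 3.0 kcal/mol for the gap by which the formyl member would lie below the other, both barriers taken in electronic energy above the separated molecules at ωB97M-V/def2-TZVP//B3LYP-D3(BJ)/def2-SVP in the gas phase, came out 5.7 kcal/mol too large. In the calculation, the barrier in electronic energy above the separated molecules at ωB97M-V/def2-TZVP//B3LYP-D3(BJ)/def2-SVP in the gas phase of the formyl member lies 2.7 kcal/mol above that of the methyl member.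

At each transition state the reacting atoms form a ring of five atoms, and in the formyl member the carbonyl group on C9 is s-cis. For the forming bonds, the bond orders are of Wiberg's kind, in the IAO basis, at B3LYP-D3(BJ)/def2-SVP. The varied group stands on C9. The next bond to ask about is N2-C9. The two members are about the same in the mean share of their change in bond order that the two forming bonds have made, the share of its change in bond order that N2-C9 has made and the synchronicity, all at the transition state. The other new bond joins N7 to C6, the carbon that carries the methyl group in both members. There, the share of its change in bond order that N7-C6 has made at the transition state of the formyl member, 42%, is larger than that at the transition state of the methyl member, 35%. As for the place on the path, the transition state is early in both members. At the far end of the step stands the closed ring, and the reaction energy in electronic energy between the separate, relaxed molecules of the two sides at ωB97M-V/def2-TZVP//B3LYP-D3(BJ)/def2-SVP in the gas phase for the methyl member, -33.4 kcal/mol, is lower than that for the formyl member, -27.1 kcal/mol. The final comparison takes the barriers from the method that supplied the geometries: the barrier in electronic energy above the separated molecules at B3LYP-D3(BJ)/def2-SVP in the gas phase for the methyl member, 13.4 kcal/mol, is lower than that for the formyl member, 15.9 kcal/mol.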